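Two bonds have to break in `CC(=O)c1ccc([C@@H:1]2[CH:7]=[CH:9][CH2:6][S@@:3](=O)[O:8]2)cc1>>CC(=O)c1ccc(/[CH:1]=[CH:7]\[CH:9]=[CH2:6])cc1.O=[S:3]=[O:8]`: C6-S3 and C1-O8. Nothing has to be made in the sense of joining two atoms that start out unbonded, so the rest of the work lies in the bonds that stay. In the drawing, C9-C7 drops to a single bond, C6-C9 rises to a double bond, C7-C1 rises to a double bond, and O8-S3 rises to a double bond. The atoms C1, C7, C9, C6, S3 and O8 make up the six-membered ring of the reactant, C1 carries the benzene ring with its acetyl group, and S3 carries a second oxygen that is outside the ring.

The step drawn here, read from left to right, is a retro-hetero-Diels-Alder loss of sulfur dioxide from a sultine to a diene.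

Note to self on the geometries: the saddle point and the minima on both sides were optimised at B3LYP-D3(BJ)/def2-SVP, and every other level here is a single point on those structures. At the saddle point the reacting atoms form a ring of six atoms, endo. Two questions stay open. How high is the barrier at each level? And what does the reaction energy come to at each?

Start with the level of the geometries. Unless something else is named, an energy here is an electronic energy at B3LYP-D3(BJ)/def2-SVP in the gas phase, and a barrier is counted from the reactant at its lowest located minimum. For this step the calculation gives a 20.2 kcal/mol barrier in electronic energy above the reactant at its lowest located minimum at B3LYP-D3(BJ)/def2-SVP in the gas phase. Across the two sides there is a reaction energy in electronic energy between the separate, relaxed molecules of the two sides at B3LYP-D3(BJ)/def2-SVP in the gas phase that comes to 12.0 kcal/mol.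

Next comes the first single point, which has a 29.4 kcal/mol barrier in electronic energy above the reactant at its lowest located minimum at M06-2X/6-31G(d)//B3LYP-D3(BJ)/def2-SVP in the gas phase. For the two sides it has a reaction energy in electronic energy between the separate, relaxed molecules of the two sides at M06-2X/6-31G(d)//B3LYP-D3(BJ)/def2-SVP in the gas phase that comes to 17.9 kcal/mol. Against the starting level: going from B3LYP-D3(BJ)/def2-SVP to M06-2X/6-31G(d)//B3LYP-D3(BJ)/def2-SVP, in electronic energy in the gas phase, raises the barrier, counted from the reactant at its lowest located minimum, by 9.2 kcal/mol.

Now only the basis set changes. The saddle point comes out with a 27.9 kcal/mol barrier in electronic energy above the reactant at its lowest located minimum at M06-2X/6-311+G(d,p)//B3LYP-D3(BJ)/def2-SVP in the gas phase. The two sides come out with a reaction energy in electronic energy between the separate, relaxed molecules of the two sides at M06-2X/6-311+G(d,p)//B3LYP-D3(BJ)/def2-SVP in the gas phase that comes to 16.8 kcal/mol. The shift for this pair of levels: going from B3LYP-D3(BJ)/def2-SVP to M06-2X/6-311+G(d,p)//B3LYP-D3(BJ)/def2-SVP, in electronic energy in the gas phase, raises the barrier, counted from the reactant at its lowest located minimum, by 7.7 kcal/mol.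

On to the next functional, with the same basis set. Here I note a 25.8 kcal/mol barrier in electronic energy above the reactant at its lowest located minimum at ωB97X-D/6-311+G(d,p)//B3LYP-D3(BJ)/def2-SVP in the gas phase, and then a reaction energy in electronic energy between the separate, relaxed molecules of the two sides at ωB97X-D/6-311+G(d,p)//B3LYP-D3(BJ)/def2-SVP in the gas phase that comes to 11.2 kcal/mol. Its shift: going from B3LYP-D3(BJ)/def2-SVP to ωB97X-D/6-311+G(d,p)//B3LYP-D3(BJ)/def2-SVP, in electronic energy in the gas phase, raises the barrier, counted from the reactant at its lowest located minimum, by 5.7 kcal/mol.

The last single point has a 26.0 kcal/mol barrier in electronic energy above the reactant at its lowest located minimum at ωB97M-V/def2-TZVP//B3LYP-D3(BJ)/def2-SVP in the gas phase, and the two sides have a reaction energy in electronic energy between the separate, relaxed molecules of the two sides at ωB97M-V/def2-TZVP//B3LYP-D3(BJ)/def2-SVP in the gas phase that comes to 8.4 kcal/mol. Finally, going from B3LYP-D3(BJ)/def2-SVP to ωB97M-V/def2-TZVP//B3LYP-D3(BJ)/def2-SVP, in electronic energy in the gas phase, raises the barrier, counted from the reactant at its lowest located minimum, by 5.9 kcal/mol.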